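`C[CH:8]=[N+:4]=[N-:6].CCC[C:2]#[N:1]>>CCC[C:2]1=[N:1][N:6]=[N:4][C@@H:8]1C`

`CC(=O)[CH:8]=[N+:4]=[N-:6].CCC[C:2]#[N:1]>>CCC[C:2]1=[N:1][N:6]=[N:4][C@H:8]1C(C)=O`

Each of the two reactions drawn here, read from left to right, is a 1,3-dipolar cycloaddition of a diazo compound to a cyano group.

Both reactions use the same partner, butanenitrile: a propyl chain on the cyano carbon C2, which is triple-bonded to N1. Both also use the same diazo unit, a chain of three atoms, C8, N4 and N6, with a formal plus charge on the middle nitrogen N4 and a formal minus charge on the end nitrogen N6. C8 also carries one hydrogen. The diazo compound is diazoethane in the methyl member and diazoacetone in the acetyl member. In both members two bonds form: C8-C2 joins carbon to carbon, and N6-N1 joins nitrogen to nitrogen. No bond breaks outright as drawn. C8-N4 drops to a single bond, and C2-N1 drops to a double bond. The one group that is changed stands on C8: a methyl group in the methyl member, and in the acetyl member an acetyl group, bonded to C8 through its carbonyl carbon. It sits directly on an atom that gains a bond. Each product is a neutral ring of five atoms, C2, N1, N6, N4 and C8, with the propyl chain on C2 and, on C8, one hydrogen and the methyl or acetyl group.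

One set of geometries, from the gas phase, serves both media; at 1.0 kcal/mol or less a gap counts as too close to call; every barrier below is an electronic energy at B3LYP-D3(BJ)/def2-SVP; either member's barrier starts from the separated molecules. In the gas phase the barrier is 17.4 kcal/mol for the methyl member and 21.5 kcal/mol for the acetyl member: the two lie 4.1 kcal/mol apart, and the methyl member has the lower barrier. In a conductor-like polarizable continuum model of acetonitrile one finds a barrier of 16.5 kcal/mol for the methyl member and of 24.4 kcal/mol for the acetyl member; the methyl member's is the lower by 7.9 kcal/mol. The change from the gas phase to the conductor-like model of acetonitrile moves the methyl member's barrier by -0.9 kcal/mol and the acetyl member's by +2.9 kcal/mol; the gap, the acetyl member's barrier less the methyl member's, goes from +4.1 kcal/mol to +7.9 kcal/mol: a move of 3.8 kcal/mol. Across 32 counted pairs of 31 reactions in this class, the median size of a barrier's move is 0.9 kcal/mol, that of a gap's move 1.0 kcal/mol; 2.3 kcal/mol or less is the move of eight gaps in ten; counted over the 23 pairs whose gap is called in the gas phase: the same order in the conductor-like model of acetonitrile in 20, the other order in none, too close to call in 3; this pair is among those counted. With a further pair of the class in view, the gap in the conductor-like model of acetonitrile is usually found within 2.3 kcal/mol of the gap in the gas phase; a single barrier moves no further here than a gap: 0.9 kcal/mol in the median against 1.0 kcal/mol; how true the continuum model is lies outside these numbers. This pair's own move of the gap, 3.8 kcal/mol, lies beyond the 2.3 kcal/mol that covers eight cases of ten; the methyl member has the lower barrier in the gas phase and in the conductor-like model of acetonitrile alike: the order holds.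

How often such an estimate holds was counted on some computed cases of the class; for further cases it may hold less often.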